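`CCC(=O)c1cccc([C:2]#[N+:5][S-:1])c1.[CH:8]#[CH:4]>>CCC(=O)c1cccc(-[c:2]2[n:5][s:1][cH:4][cH:8]2)c1`

`COCc1cccc([C:2]#[N+:5][S-:1])c1.[CH:8]#[CH:4]>>COCc1cccc(-[c:2]2[n:5][s:1][cH:4][cH:8]2)c1`

As drawn, from left to right, either reaction is a 1,3-dipolar cycloaddition of a nitrile sulfide to an alkyne.

The two structures differ in one group on the benzene ring: the propanoyl member carries a propanoyl group, joined through its carbonyl carbon, and the methoxymethyl member carries a methoxymethyl group, joined through its methylene carbon. Everything else in the two drawings is identical. Each aryl reactant holds a nitrile sulfide unit, a chain of C2, N5 and S1, with a triple bond from C2 to N5, a formal positive charge on N5 and a formal negative charge on S1. The benzene ring is bonded to C2. The partner in both reactions is ethyne, whose atoms C8 and C4 each bear one hydrogen and are joined by a triple bond.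

Two bonds form: C2-C8 and S1-C4. No bond is drawn as breaking: N5 remains joined to C2 and to S1, and C8 remains joined to C4, and the drawn triple bonds C2-N5 and C8-C4 become bonds of the new ring. The changed group sits on neither a reacting atom nor a neighbour of one: the ring carbon bonded to C2 is that atom's neighbour, and the group stands meta to this carbon.

Each product is a neutral molecule that holds an isothiazole, a ring of five atoms in which sulfur and nitrogen are neighbours. The ring runs from C2 through N5, S1, C4 and C8 back to C2, and the substituted benzene ring remains on C2.

A gap is called only where it is larger than 1.0 kcal/mol; every barrier below is an electronic energy at B3LYP-D3(BJ)/def2-SVP; the energies in both media rest on the geometries optimised in the gas phase; either member's barrier starts from the separated molecules.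

The propanoyl member's barrier stands at 7.6 kcal/mol and the methoxymethyl member's at 6.3 kcal/mol in the gas phase; the gap is 1.3 kcal/mol, and the lower barrier is the methoxymethyl member's.

In a conductor-like polarizable continuum model of toluene, the propanoyl member has a barrier of 8.9 kcal/mol and the methoxymethyl member one of 7.7 kcal/mol; between the two lies a gap of 1.2 kcal/mol, the methoxymethyl member being the lower.

Set against the gas phase, the conductor-like model of toluene moves the propanoyl member's barrier by +1.3 kcal/mol and the methoxymethyl member's by +1.4 kcal/mol; the gap, the methoxymethyl member's barrier less the propanoyl member's, goes from -1.3 kcal/mol to -1.2 kcal/mol: a move of 0.1 kcal/mol.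

Across 312 counted pairs of 247 reactions in this class, a barrier's move has a median size of 1.2 kcal/mol, a gap's move one of 0.1 kcal/mol, and eight of ten gaps move by no more than 0.3 kcal/mol; among the 99 pairs with a called gap in the gas phase the order is the same in the conductor-like model of toluene for 91, the other way round for none and too close to call for 8; this pair is among those counted.

With a further pair of the class in view, carry the gap over from the gas phase to the conductor-like model of toluene unchanged and allow 0.3 kcal/mol, which covers eight cases of ten; the barriers themselves move at least twice as far: 1.2 kcal/mol in the median against 0.1 kcal/mol; these numbers are on the change of medium alone, not on how true the continuum model is.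

The gap of this pair moves by 0.1 kcal/mol, which lies within the 0.3 kcal/mol of eight in ten; the pair's order holds: the methoxymethyl member has the lower barrier in the gas phase and in the conductor-like model of toluene.

How often such an estimate holds was counted on some computed cases of the class; for further cases it may hold less often.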